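Which end of the azide chain ends up on the carbon that carries the nitro group? One partner is `CS(=O)(=O)[N:7]=[N+:1]=[N-:2]`: a methylsulfonyl group is attached to N7, and the chain runs from N7 through N1 to the terminal N2. The other is `C[C:4](C)=[CH:8][N+](=O)[O-]`: its double bond joins C4, which carries two methyl groups, to C8, which carries the nitro group and one hydrogen. Each end of the chain can bond to each end of the double bond, so two pairings exist, and both close a ring from the same five atoms.

In the pairing drawn as `CS(=O)(=O)[N:7]=[N+:1]=[N-:2].C[C:4](C)=[CH:8][N+](=O)[O-]>>CS(=O)(=O)[N:7]1[N:1]=[N:2][C@H:8]([N+](=O)[O-])[C:4]1(C)C`, N7 bonds to C4 and N2 bonds to C8: the nitro-bearing carbon lands at the terminal nitrogen. The ring of `C[C:4]1(C)[C@@H:8]([N+](=O)[O-])[N:2]=[N:1][N:7]1S(C)(=O)=O` runs N7, N1, N2, C8, C4. In the pairing drawn as `CS(=O)(=O)[N:7]=[N+:1]=[N-:2].C[C:4](C)=[CH:8][N+](=O)[O-]>>CS(=O)(=O)[N:7]1[N:1]=[N:2][C:4](C)(C)[C@H:8]1[N+](=O)[O-]`, N7 bonds to C8 and N2 bonds to C4: the nitro-bearing carbon lands at the substituted nitrogen, the one with the sulfonyl group. The ring of `C[C:4]1(C)[N:2]=[N:1][N:7](S(C)(=O)=O)[C@@H:8]1[N+](=O)[O-]` runs N7, N1, N2, C4, C8. Two bonds form on each path, and the partners of the two chain ends are swapped. On each path the carbon-carbon double bond drops to a single bond, and N7-N1 drops to a single bond.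

How long are the new bonds at each transition state? How high does each barrier stand? And which of the two paths has the lower barrier?

Begin with the pairing of N7 with C4. At its saddle point the reacting atoms form a ring of five atoms, and the optimised structure has N7-C4 at 2.12 Å and N2-C8 at 2.13 Å at the transition state of the nitro-bearing carbon at terminal nitrogen path. The other pairing also has a ring of five atoms at its saddle point, and there the calculation finds N7-C8 at 2.09 Å and N2-C4 at 2.02 Å at the transition state of the nitro-bearing carbon at substituted nitrogen path.

With both saddle points located, their heights come next. What follows is electronic energy at ωB97M-V/def2-TZVP on geometries from B3LYP-D3(BJ)/def2-SVP in the gas phase, with each barrier counted from the separated molecules, wherever nothing else is named. In the calculation, going from the nitro-bearing carbon at substituted nitrogen path to the nitro-bearing carbon at terminal nitrogen path lowers the barrier in electronic energy above the separated molecules at ωB97M-V/def2-TZVP//B3LYP-D3(BJ)/def2-SVP in the gas phase by 4.3 kcal/mol, from 23.1 kcal/mol to 18.8 kcal/mol. The nitro-bearing carbon at terminal nitrogen path is favoured over the nitro-bearing carbon at substituted nitrogen path, of the paths computed.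

What sets the two saddle points apart? Take the two new bonds of each path in turn, then the charges on the atoms that carry them. Charges are IAO charges and bond orders are Wiberg bond orders in the IAO basis, at B3LYP-D3(BJ)/def2-SVP. For the pairing of N7 with C4, N7-C4 at the transition state of the nitro-bearing carbon at terminal nitrogen path, 2.12 Å, and N2-C8, 2.13 Å, are about the same, and at the transition state of the nitro-bearing carbon at terminal nitrogen path, N2-C8 and N7-C4 are about equally far along. For the pairing of N7 with C8, N2-C4 at the transition state of the nitro-bearing carbon at substituted nitrogen path, 2.02 Å, is shorter than N7-C8, 2.09 Å.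

Where on the way from the reactants to the product does each saddle point stand? The transition state of the nitro-bearing carbon at terminal nitrogen path is early. The transition state of the nitro-bearing carbon at substituted nitrogen path is central.

How is the charge spread over the reacting atoms? At the substituted nitrogen, the charge on N7 at the transition state of the nitro-bearing carbon at terminal nitrogen path, -0.46 e, is more negative than that at the transition state of the nitro-bearing carbon at substituted nitrogen path, -0.43 e. At the terminal nitrogen, the charge on N2 at the transition state of the nitro-bearing carbon at substituted nitrogen path, -0.13 e, and that at the transition state of the nitro-bearing carbon at terminal nitrogen path, -0.11 e, are about the same. On the two paths the carbons are bonded to different nitrogens. Each carbon is read here on its own path. Where N7 meets C4, the optimised structure carries C4 with a charge of 0.12 e at the transition state of the nitro-bearing carbon at terminal nitrogen path and C8 with a charge of -0.13 e. Where N7 meets C8, it carries C8 with a charge of -0.08 e at the transition state of the nitro-bearing carbon at substituted nitrogen path and C4 with a charge of 0.06 e.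

Then the ends of the two paths, where both rings are closed, with the same atoms joined in a different sequence. The reaction energy in electronic energy between the separate, relaxed molecules of the two sides at ωB97M-V/def2-TZVP//B3LYP-D3(BJ)/def2-SVP in the gas phase on the nitro-bearing carbon at terminal nitrogen path, -27.1 kcal/mol, is higher than that on the nitro-bearing carbon at substituted nitrogen path, -32.7 kcal/mol. For the same two saddle points, the barrier in electronic energy above the separated molecules at B3LYP-D3(BJ)/def2-SVP in the gas phase on the nitro-bearing carbon at terminal nitrogen path, 11.9 kcal/mol, is lower than that on the nitro-bearing carbon at substituted nitrogen path, 14.6 kcal/mol.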